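In `C[c:2]1nc[cH:5][n:3][n:8]1.CO[C:6]#[CH:1]>>CO[c:6]1[cH:5]cn[c:2](C)[cH:1]1.[N:3]#[N:8]`, the bonds C2-C1 and C5-C6 have to be made and C2-N8 and N3-C5 have to be broken, but what does that do to each molecule?

As drawn, from left to right, this step is a Diels-Alder reaction of a triazine or pyridazine with an alkyne in which dinitrogen leaves in the same kinetic step. From the saddle point the path followed at this level leads down to the aromatic ring and dinitrogen and passes the bicyclic adduct's geometry without stopping at a minimum. The triazine is a six-membered ring of three carbons and three nitrogens, with N3 and N8 as neighbours. N8 is bonded to C2, which carries a methyl group, and N3 is bonded to C5, which carries a hydrogen. C2 and C5 stand opposite each other in the ring, and on the side away from N3 and N8 lie the third nitrogen and the third carbon. The alkyne has C1 at one end, carrying a hydrogen, and C6 at the other, carrying a methoxy group. N3 and N8 leave the ring as one molecule, and N8-N3 ends as the triple bond of dinitrogen. C1-C6, a triple bond in the alkyne, ends as a ring bond of the pyridine product. That six-membered ring holds one nitrogen, with the methyl group on C2 and the methoxy group on C6, and C1 stands between these two carbons.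

Each barrier stands above the separated molecules; a solvent model enters by single points alone, on the geometries optimised in the gas phase; barriers are told in electronic energy, at B3LYP-D3(BJ)/def2-SVP. For this step the calculation gives a barrier of 20.6 kcal/mol in a conductor-like polarizable continuum model of acetonitrile and of 21.2 kcal/mol in the SMD (solvation model based on density) continuum model of acetonitrile, a shift of +0.6 kcal/mol with the change of model. Looking at all 208 counted steps of this class, a median shift of +0.9 kcal/mol is found, and a span of +0.4 kcal/mol to +1.4 kcal/mol for eight of ten; this step, itself counted, lies within that span. For a further step that belongs to this class, the estimate of the barrier in the SMD model of acetonitrile is the value in the conductor-like model of acetonitrile plus 0.9 kcal/mol, the margin being 0.5 kcal/mol, the farthest that the span runs from its median; the margin is as wide as the shift scatters in the class and says nothing of a model's accuracy; more than half of the median shift is margin here (0.5 kcal/mol of 0.9 kcal/mol): the direction carries to a further step, the size much less so. For the step at hand, 20.6 kcal/mol plus 0.9 kcal/mol gives 21.5 kcal/mol, while the SMD model of acetonitrile gives 21.2 kcal/mol; the gap, 0.3 kcal/mol, lies inside the margin; had nothing been added, 0.6 kcal/mol would lie between the two.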